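What changes between which atoms in this step, and how far does its barrier depend on the calculation behind it?

Let us begin with the groups that sit on and next to the reacting atoms in `C[C:6]#[N+:7][O-:8].FC(F)(F)Oc1ccc([C:4]#[N:9])cc1>>C[c:6]1[n:7][o:8][c:4](-c2ccc(OC(F)(F)F)cc2)[n:9]1`. The step drawn here, read from left to right, is a 1,3-dipolar cycloaddition of a nitrile oxide to a nitrile.

Two molecules stand on the left. One is the nitrile oxide `C[C:6]#[N+:7][O-:8]`, a chain of C6, N7 and O8 with a methyl group on C6. C6 is triple-bonded to N7, which carries a formal positive charge. O8 is singly bonded to N7, carries a formal negative charge and bears nothing else. The other molecule is the nitrile `[N:9]#[C:4]c1ccc(OC(F)(F)F)cc1`. Its cyano group consists of C4 triple-bonded to N9. C4 stands directly on a benzene ring, and N9 is a terminal atom with no substituent. The ring position opposite the cyano group bears a trifluoromethoxy group, attached through its oxygen.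

The two ends of the nitrile oxide meet the two atoms of the cyano group. Two bonds form: C6-N9 joins the carbon end of the nitrile oxide to the nitrogen of the cyano group, and O8-C4 joins its oxygen end to the cyano carbon. C6-N7 and N9-C4 each drop from a triple to a double bond as drawn. N7-O8 is drawn as a single bond on both sides of the arrow. At the saddle point the reacting atoms form a ring of five atoms.

The product `C[c:6]1[n:7][o:8][c:4](-c2ccc(OC(F)(F)F)cc2)[n:9]1` holds a new five-membered ring and carries no formal charges. In it, C6 bears the methyl group and C4 bears the benzene ring with its trifluoromethoxy group.

On geometries from B3LYP-D3(BJ)/def2-SVP throughout: electronic energies in the gas phase, with barriers from the separated molecules. This step's barrier is 15.7 kcal/mol at M06-2X/def2-TZVP and 12.5 kcal/mol at ωB97M-V/def2-TZVP: it moves by -3.2 kcal/mol. For that change the class's median is -2.9 kcal/mol over 56 steps computed alike; eight of ten lie between -3.3 kcal/mol and -2.1 kcal/mol; this step lies inside that span. A next step of this class computed alike: its barrier at M06-2X/def2-TZVP plus the class's median, give or take 0.8 kcal/mol, is what to expect at ωB97M-V/def2-TZVP: it held in eight of ten or more of these steps. For this step too the sum came within the allowance: 12.8 kcal/mol, 0.3 kcal/mol from its barrier at ωB97M-V/def2-TZVP; without the median added the miss is 3.2 kcal/mol; this step is one of the 56 steps counted.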